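Two groups stand beside the reacting atoms of `C=[C:2]=[N:5][CH:7]1C[CH:3]1C>>C=[C:2]1[N:5]2[CH:7]1C[CH:3]2C`: a terminal methylene on C2 and a methyl group on C3. The steps of one class all share one pattern of changing bonds between the same elements; in this step a carbon-carbon bond forms, a carbon-nitrogen bond forms, a carbon-carbon bond breaks and a carbon-nitrogen double bond becomes a single bond; the members are steps that start from one molecule, taken from a public data set and computed anew. In the steps of one class the same bonds change and the same ones share an atom; the members have at most 10 non-hydrogen atoms.

What is the reactant? It is a ketenimine: the terminal methylene, C2 and N5 form a chain joined by two cumulated double bonds. N5 carries a cyclopropane ring through C7. C7 bears one hydrogen, C3 bears one hydrogen and the methyl group, and the third ring atom is an unlabelled methylene bonded to both.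

Which bonds change? C7-C3, a bond of the cyclopropane ring, breaks. C7-C2 forms, joining C7 to the central carbon of the chain, and C3-N5 forms, joining C3 to the nitrogen. N5-C2 drops to a single bond. At the saddle point C7, C2, N5 and C3 form a ring of four atoms.

What is new in the product? A three-membered ring of C2, N5 and C7 shares an edge with a four-membered ring of N5, C7, C3 and the unlabelled methylene. N5 now bears three carbons, C2 stands in the three-membered ring with a double bond out to the terminal methylene, and C3 carries its methyl group next to the nitrogen.

Both barriers are electronic energies in the gas phase, counted from the minimum at the reactant end of the path, on geometries from B3LYP-D3(BJ)/def2-SVP.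

-0.9 kcal/mol: by so much this step's barrier moves from M06-2X/def2-TZVP, 66.1 kcal/mol, to ωB97M-V/def2-TZVP, 65.2 kcal/mol. That move has a median of +0.7 kcal/mol in its class (101 steps computed alike) and runs from -1.2 kcal/mol to +2.2 kcal/mol in eight of ten: this step lies inside that span. A median move of +0.7 kcal/mol is less than the scatter around it: the allowance counts for more than the median; for a next step of this class computed alike, add the class's median to its barrier at M06-2X/def2-TZVP and allow 1.9 kcal/mol either way for the barrier at ωB97M-V/def2-TZVP: it held in eight of ten or more of these steps. Two distances for this step: 0.9 kcal/mol between its barriers at M06-2X/def2-TZVP and at ωB97M-V/def2-TZVP as they stand, 1.6 kcal/mol once the median is added (66.8 kcal/mol): the latter is within the allowance; for this one step adding the median widens the miss. This step belongs to the 101 steps counted.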